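Start with the two partners as drawn. In `COC([C:9]#[N+:3][S-:4])OC` the carbon C9 carries a dimethoxymethyl group, N3 stands next to it with a formal plus charge, and the sulfur S4, bonded to N3, has a formal minus charge and no substituent at all. In `[CH:2]#[C:1]C(F)(F)F` the two alkyne carbons differ: C1 carries the trifluoromethyl group and C2 carries only a hydrogen. The chain C9, N3, S4 has two open ends and the alkyne has two carbons to offer, so there are two ways to pair them up.

One way joins C9 to C2 and S4 to C1: `COC(OC)[C:9]#[N+:3][S-:4].FC(F)(F)[C:1]#[CH:2]>>COC(OC)[c:9]1[n:3][s:4][c:1](C(F)(F)F)[cH:2]1`. The other joins C9 to C1 and S4 to C2: `COC(OC)[C:9]#[N+:3][S-:4].FC(F)(F)[C:1]#[CH:2]>>COC(OC)[c:9]1[n:3][s:4][cH:2][c:1]1C(F)(F)F`. The first is the substituted carbon at sulfur path, the second the substituted carbon at carbon path. Either way two new bonds form, both triple bonds are gone, and the product has a ring of five atoms. What a chemist cares about is where the trifluoromethyl group lands. In `COC(OC)c1cc(C(F)(F)F)sn1` it stands on the ring carbon bonded to sulfur. In `COC(OC)c1nscc1C(F)(F)F` it stands on the ring carbon next to the one with the dimethoxymethyl group, and the bare ring carbon is bonded to sulfur.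

The forecaster reasoned that the trifluoromethyl group would drain electron density mainly from C1, a premise that is probably mistaken, since this group usually makes the far carbon, C2, the electrophilic one. From that premise it reasoned that C1 would be the natural partner for the sulfur end, and that C2 would suit C9. The forecaster thought that the dimethoxymethyl group on C9 would be awkward to bring up against the carbon holding the trifluoromethyl group. It argued that S4 would meet no such trouble at C1. The forecaster expected that the substituted carbon at sulfur path would have the lower barrier.

The level is ωB97M-V/def2-TZVP//B3LYP-D3(BJ)/def2-SVP in the gas phase and the energies are given in electronic energy, unless something else is named; a barrier is counted from the separated molecules. On the two barriers, the blind forecast that the substituted carbon at sulfur path would have the lower barrier does not hold: the barrier in electronic energy above the separated molecules at ωB97M-V/def2-TZVP//B3LYP-D3(BJ)/def2-SVP in the gas phase on the substituted carbon at carbon path, 5.4 kcal/mol, and that on the substituted carbon at sulfur path, 4.9 kcal/mol, are about the same.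

Next, the saddle points, one route at a time. The bond orders are of Wiberg's kind, in the IAO basis, at B3LYP-D3(BJ)/def2-SVP. Take the route with sulfur bonding to C1. In the optimised structure, the two new bonds show lengths of 2.30 Å for C9-C2 and 2.80 Å for S4-C1 at the transition state of the substituted carbon at sulfur path. C9-C2 stands at 17% of its change in bond order, and S4-C1 stands at 15% of its change in bond order. C9-C2 and S4-C1 are about equally far along at the transition state of the substituted carbon at sulfur path.

Now the route with sulfur bonding to C2. Here the saddle point shows lengths of 2.40 Å for C9-C1 and 2.70 Å for S4-C2 at the transition state of the substituted carbon at carbon path. C9-C1 stands at 16% of its change in bond order, and S4-C2 stands at 19% of its change in bond order. At the transition state of the substituted carbon at carbon path, S4-C2 and C9-C1 are about equally far along. As for where the saddle points sit along the way, the transition state is early in both paths.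

Set the two routes side by side. The barrier in electronic energy above the separated molecules at ωB97M-V/def2-TZVP//B3LYP-D3(BJ)/def2-SVP in the gas phase of the substituted carbon at sulfur path and that of the substituted carbon at carbon path lie 0.5 kcal/mol apart, which counts as about the same. The substituted carbon at sulfur path and the substituted carbon at carbon path lie too close to name a winner.

What about the two ring products? The reaction energy in electronic energy between the separate, relaxed molecules of the two sides at ωB97M-V/def2-TZVP//B3LYP-D3(BJ)/def2-SVP in the gas phase on the substituted carbon at carbon path, -95.4 kcal/mol, and that on the substituted carbon at sulfur path, -94.6 kcal/mol, are about the same.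

Last, the same two barriers from the method that supplied the geometries. The barrier in electronic energy above the separated molecules at B3LYP-D3(BJ)/def2-SVP in the gas phase on the substituted carbon at carbon path, 0.1 kcal/mol, and that on the substituted carbon at sulfur path, -0.1 kcal/mol, are about the same.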